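A forecaster in this case could see the drawn structures of the two reactants, the bonds that change, the level, the medium and the question asked. No energy, no length and no bond order from the calculation was in view, and the discussion that follows keeps those two kinds of knowledge apart. The reaction as drawn is `C[C:4](=[O:7])[C:8](C1OCCO1)=[C:1]=[O:9].C[C:5](C(F)(F)F)=[O:10]>>C[C:4]1=[C:8](C2OCCO2)[C:1](=[O:9])[O:10][C@:5](C)(C(F)(F)F)[O:7]1`. As drawn, from left to right, this step is a [4+2] cycloaddition of an alpha-oxoketene with a carbonyl compound to a 1,3-dioxin-4-one. Partner A is `C[C:4](=[O:7])[C:8](=[C:1]=[O:9])C1OCCO1`, which bears C1, C4, O7, C8 and O9, and partner B is `C[C:5](=[O:10])C(F)(F)F`, which bears C5 and O10.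

The drawn structures already show a good deal. In partner A, C4 carries a methyl group and O7 and is joined to C8. C8 bears the dioxolane ring and is doubly bonded to the ketene carbon C1, which is doubly bonded in turn to O9. In partner B, C5 carries a methyl group and the trifluoromethyl group and is doubly bonded to O10. Two bonds form, O7-C5 and C1-O10. C4-C8 rises to a double bond, while O7-C4, C8-C1 and C5-O10 each drop to a single bond. The product holds a new six-membered ring.

The forecaster reasoned that C1 should be strongly electrophilic and that O10 should reach it first. It reasoned that the C1-O10 bond would stand close to bonding at the transition state. The forecaster judged O7 a weak nucleophile. The forecaster expected the trifluoromethyl group to make C5 electrophilic, but it thought that group would also take density from O10. The O7-C5 distance should therefore stay much longer. The forecaster assumed that the electron-poor ketone would keep the barrier from rising greatly. The forecaster reasoned that the advanced bond and the lagging bond would average out, and it concluded that the transition state would be central.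

Here the structures stop and the calculation begins. For all that comes next, energies are given in electronic energy at M06-2X/def2-TZVP//B3LYP-D3(BJ)/def2-SVP in the gas phase, unless something else is named, and a barrier is counted from the complex of the two partners. The frontier orbitals of the reactants come before any energy of the path. Partner A offers the HOMO of partner A at -6.9 eV at B3LYP-D3(BJ)/def2-SVP and the LUMO of partner A at -1.4 eV at B3LYP-D3(BJ)/def2-SVP. Partner B offers the HOMO of partner B at -7.9 eV at B3LYP-D3(BJ)/def2-SVP and the LUMO of partner B at -1.7 eV at B3LYP-D3(BJ)/def2-SVP. Between the two, the gap from the HOMO of partner B to the LUMO of partner A at B3LYP-D3(BJ)/def2-SVP, 6.5 eV, is larger than the gap from the HOMO of partner A to the LUMO of partner B at B3LYP-D3(BJ)/def2-SVP, 5.2 eV.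

What does it cost to bring the reactants into the geometry of the transition state? The bill opens with 12.9 kcal/mol of electronic energy to distort partner A into its transition-state shape at B3LYP-D3(BJ)/def2-SVP in the gas phase. Next comes 5.5 kcal/mol of electronic energy to distort partner B into its transition-state shape at B3LYP-D3(BJ)/def2-SVP in the gas phase. Set against these stands an electronic interaction energy of -18.5 kcal/mol between the two distorted partners at the transition state at B3LYP-D3(BJ)/def2-SVP in the gas phase.

How high is the climb itself? In the calculation, on the geometries optimised at B3LYP-D3(BJ)/def2-SVP, the saddle point's and those of the minima on both sides, the barrier in electronic energy above the complex of the two partners in the gas phase comes to 13.6 kcal/mol at B3LYP-D3(BJ)/def2-SVP, 13.9 kcal/mol at B3LYP-D3(BJ)/def2-TZVP, 12.2 kcal/mol at PBE0-D3(BJ)/def2-TZVP, 15.7 kcal/mol at ωB97M-V/def2-TZVP and 16.7 kcal/mol at M06-2X/def2-TZVP. The blind forecast of 17.0 kcal/mol for the barrier in electronic energy above the complex of the two partners at M06-2X/def2-TZVP//B3LYP-D3(BJ)/def2-SVP in the gas phase came out 0.3 kcal/mol too high, which counts as a hit. The step as a whole has a reaction energy in electronic energy between the minima at the two ends of the path at M06-2X/def2-TZVP//B3LYP-D3(BJ)/def2-SVP in the gas phase that comes to -22.1 kcal/mol.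

The geometry of the forming bonds can now be read against the bonds they become. Two lengths serve as the yardstick: O7-C5 measuring 1.42 Å at the product end of the path and C1-O10 measuring 1.38 Å. The optimised structure has O7-C5 measuring 2.03 Å at the transition state. The forecast of 2.30 Å for O7-C5 came out 0.27 Å too long. The other new bond shows C1-O10 measuring 2.06 Å. The forecast of 1.85 Å for C1-O10 came out 0.21 Å too short.

Bond orders give a second measure of the same geometry; charges are IAO charges and bond orders are Wiberg bond orders in the IAO basis, at B3LYP-D3(BJ)/def2-SVP. The two new bonds appear as O7-C5 with a bond order of 0.25 at the transition state and C1-O10 with a bond order of 0.22. Within the ring being closed, the calculation has C4-C8 with a bond order of 1.20, O7-C4 with a bond order of 1.59 and C8-C1 with a bond order of 1.41. The two remaining carbon-oxygen bonds stand as C5-O10 with a bond order of 1.61 and C1-O9 with a bond order of 2.06.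

How far has each forming bond come? O7-C5 has covered 26% of the way to its product bond order, and C1-O10 has covered 22% of the way to its product bond order. O7-C5 and C1-O10 are about equally far along at the transition state. On average the two forming bonds stand at 24% of their change in bond order at the transition state. The blind forecast that the transition state would be central does not hold: the saddle point is early.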